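`CO[C:3]1=[CH:6][O:1][C:2]1(C)C>>CO[C:3]([CH:6]=[O:1])=[C:2](C)C`

`C[C:2]1(C)[O:1][CH:6]=[C:3]1C(=O)C(F)(F)F>>C[C:2](C)=[C:3](C(=O)C(F)(F)F)[CH:6]=[O:1]`

Taken from left to right as drawn, the one reaction is a four-electron ring opening of a 2H-oxete and so is the other.

The single change between the two structures is the group on C3: a methoxy group in the methoxy member, a trifluoroacetyl group in the trifluoroacetyl member. The left-hand side of each reaction is one molecule with a four-membered ring. Its ring atoms run O1, C2, C3, C6 and back to O1, and C2 carries two methyl groups. The right-hand side of each reaction is one open-chain molecule with an aldehyde end at C6. The same bonds change in both reactions. O1-C2 breaks, and the ring is gone. O1-C6 rises to a double bond, C3-C2 rises to a double bond, and C6-C3 drops to a single bond. The changed group sits directly on C3 on both sides, on an atom whose bonds change. On the left-hand side C3 is a ring atom between C2 and C6; on the right-hand side it links the aldehyde carbon C6 to the dimethyl-substituted carbon C2. The methoxy group is attached to C3 through its oxygen, the trifluoroacetyl group through its carbonyl carbon.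

One definition serves both members: right-hand side less left-hand side, taken between the reactant and the product, each at its lowest located minimum; gas phase and electronic energy are common to the four reaction energies; the four numbers rest on the structures optimised at B3LYP-D3(BJ)/def2-SVP; a difference of 1.0 kcal/mol or less is too close to call; above that, the lower reaction energy is the more negative or less positive one. At B3LYP-D3(BJ)/def2-SVP the reaction energy of the methoxy member is -26.2 kcal/mol and that of the trifluoroacetyl member -13.3 kcal/mol; the methoxy member's reaction energy is the lower of the two, by 12.9 kcal/mol. For the reaction energy at B3LYP-D3(BJ)/def2-TZVP the calculation returns -26.3 kcal/mol for the methoxy member and -13.0 kcal/mol for the trifluoroacetyl member: the methoxy member is lower in reaction energy by 13.3 kcal/mol. The difference, the trifluoroacetyl member's reaction energy less the methoxy member's, is itself a reaction energy: that of a formal exchange, the trifluoroacetyl member's reaction run forwards and the methoxy member's run backwards. The shifts from B3LYP-D3(BJ)/def2-SVP to B3LYP-D3(BJ)/def2-TZVP are -0.1 kcal/mol (the methoxy member) and +0.3 kcal/mol (the trifluoroacetyl member); that takes the difference from +12.9 kcal/mol to +13.3 kcal/mol: a change of 0.4 kcal/mol. In this class, where 368 pairs of 264 reactions are counted, 0.6 kcal/mol is the median size of a difference's change, 0.9 kcal/mol that of a reaction energy's shift; in eight pairs out of ten the change is 1.2 kcal/mol or less; ranking is possible at B3LYP-D3(BJ)/def2-SVP for 303 pairs: at B3LYP-D3(BJ)/def2-TZVP the ranking comes out the same in 286, opposite in none, too close to call in 17; this pair is part of that count. Given a further pair from this class, estimate the difference at B3LYP-D3(BJ)/def2-TZVP by the one at B3LYP-D3(BJ)/def2-SVP; eight times out of ten the two lie within 1.2 kcal/mol; the lower member stays the lower in 286 of 303 pairs that can be ranked; for a single reaction energy the median shift is 0.9 kcal/mol, above the difference's 0.6 kcal/mol yet under two times that; whether either level is right in itself, these counts do not say. This pair: a change of 0.4 kcal/mol in the difference, within the 1.2 kcal/mol that covers eight pairs in ten; and the methoxy member keeps the lower reaction energy from B3LYP-D3(BJ)/def2-SVP to B3LYP-D3(BJ)/def2-TZVP.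

How often such an estimate holds was counted on some computed cases of the class; for further cases it may hold less often.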